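`CO[C:1]([CH:9]=[CH2:4])=[CH2:3].C[C:6]#[C:2]C#N>>CO[C:1]1=[CH:9][CH2:4][C:2](C#N)=[C:6](C)[CH2:3]1`

`CC[C:1]([CH:9]=[CH2:4])=[CH2:3].C[C:6]#[C:2]C#N>>CC[C:1]1=[CH:9][CH2:4][C:2](C#N)=[C:6](C)[CH2:3]1`

As drawn, from left to right, either reaction is a Diels-Alder reaction with an alkyne as the dienophile.

In the methoxy member and in the ethyl member the dienophile is one and the same molecule, `C[C:6]#[C:2]C#N`, an alkyne whose triple bond joins C6 and C2; C6 carries a methyl group and C2 a cyano group. The diene skeleton is common to both: a chain of four carbons in the sequence C3, C1, C9, C4, with a double bond at each end and a methylene group at C3 and at C4. In each reaction two new carbon-carbon bonds form, C4-C2 and C3-C6, and no bond breaks. C4-C9 drops to a single bond, C1-C3 drops to a single bond, C9-C1 rises to a double bond, and the triple bond C2-C6 becomes a double bond. The one group that differs stands on C1: the methoxy member, `[CH2:4]=[CH:9][C:1](=[CH2:3])OC`, has a methoxy group bonded there through oxygen, and the ethyl member, `[CH2:4]=[CH:9][C:1](=[CH2:3])CC`, has an ethyl group bonded through its methylene carbon. C1 forms neither new bond; it stands next to C3, which does. The products, `CO[C:1]1=[CH:9][CH2:4][C:2](C#N)=[C:6](C)[CH2:3]1` for the methoxy member and `CC[C:1]1=[CH:9][CH2:4][C:2](C#N)=[C:6](C)[CH2:3]1` for the ethyl member, each contain a six-membered carbon ring with two double bonds, and the varied group remains on C1.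

Both members' barriers are counted from the separated molecules; the geometries come from B3LYP-D3(BJ)/def2-SVP for both kinds of energy, the harmonic frequencies from the same level; every barrier below is computed at B3LYP-D3(BJ)/def2-SVP in the gas phase; gaps of 1.0 kcal/mol or less are left uncalled; a zero-point-corrected energy holds the electronic energy and the zero-point energy of the harmonic vibrations.

The methoxy member comes to a barrier of 17.9 kcal/mol in electronic energy, the ethyl member to one of 16.5 kcal/mol: the ethyl member has the lower barrier, by 1.4 kcal/mol.

In the zero-point-corrected energy the barrier is 19.1 kcal/mol for the methoxy member and 17.7 kcal/mol for the ethyl member, a gap of 1.4 kcal/mol with the ethyl member as the lower.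

The barriers move by +1.2 kcal/mol for the methoxy member and by +1.2 kcal/mol for the ethyl member between electronic energy and the zero-point-corrected energy; the gap, the ethyl member's barrier less the methoxy member's, stays at -1.4 kcal/mol: unchanged to the tenth.

With 215 pairs of 239 reactions of this class counted, 1.1 kcal/mol is the median size of a barrier's move and 0.1 kcal/mol that of a gap's; eight of ten gaps move by 0.2 kcal/mol or less; of the 138 pairs with a called gap in electronic energy the order is the same in the zero-point-corrected energy for 134, the other way round for none and too close to call for 4; this pair is among those counted.

Where a further pair of the class comes in, carry the gap over from electronic energy to the zero-point-corrected energy unchanged and allow 0.2 kcal/mol, which covers eight cases of ten; a single barrier is another matter: its median move, 1.1 kcal/mol, is at least twice the gap's, 0.1 kcal/mol; none of these numbers says how accurate the harmonic treatment is.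

This pair's own move of the gap, 0.0 kcal/mol, lies within the 0.2 kcal/mol that covers eight cases of ten; the pair's order holds: the ethyl member has the lower barrier in electronic energy and in the zero-point-corrected energy.

How often such an estimate holds was counted on some computed cases of the class; for further cases it may hold less often.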